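On seeing the structures, the forecaster thought first of the five-membered ring and of the carbon set between its oxygen and a ketone carbon. The step as drawn runs like this: `COC(=O)[C:2]1=[C:3](c2ncco2)[O:4][C:6](=[O:8])[C:1]1=[O:5]>>COC(=O)[C:2]([C:3](c1ncco1)=[O:4])=[C:1]=[O:5].[C-:6]#[O+:8]`. The step drawn here, read from left to right, is a loss of carbon monoxide from a furan-2,3-dione to an alpha-oxoketene.

Read the left side atom by atom. The ring is built from O4, C6, C1, C2 and C3. C6 carries O8 and C1 carries O5. C6 and C1 are both carbonyl carbons, and they are bonded to each other. The ester group stands on C2 and the oxazole ring stands on C3, with a double bond between those two ring carbons. O4-C6 and C6-C1 break, C6-O8 rises to a triple bond, and C6 leaves with O8 as carbon monoxide. The ring opens into a chain. O4-C3 rises to a double bond, and C3 becomes a ketone carbon bearing the oxazole ring. C2-C3 drops to a single bond, and C1-C2 rises to a double bond. The ketene on the right has C2 doubly bonded to C1 and C1 doubly bonded to O5.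

The forecaster reasoned that the two breaking bonds should not stretch alike. The forecaster expected C6-C1 to stretch the further, since a bond between two carbonyl carbons should be weak and long already. It reasoned that O4-C6 should stretch less, because the lone pairs on O4 should lend that bond some double-bond character. The forecaster judged that the weak bond in the ring and a product with little stabilisation should put the transition state in a central position. The forecaster argued that the ester group and the oxazole ring should ease the way to the ketene through conjugation, and it guessed its barrier with that in mind.

Now to the calculation, starting with the carbon-oxygen bond. The intact ring has an O4-C6 distance of 1.40 Å at the reactant end of the path. The optimised saddle point has an O4-C6 distance of 2.08 Å at the transition state. The forecast of 1.80 Å for O4-C6 is 0.28 Å shorter than the calculated value.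

The carbon-carbon bond comes next. The intact ring has a C6-C1 distance of 1.56 Å at the reactant end of the path. At the saddle point the structure shows a C6-C1 distance of 2.03 Å at the transition state, and the forecast of 2.10 Å for C6-C1 is 0.07 Å longer than the calculated value and counts as a hit. But the guess that C6-C1 would stretch further than O4-C6 does not hold.

Distances are one measure of a breaking bond, and the electrons give another. For those, the charges are IAO charges and the bond orders are of Wiberg's kind, in the IAO basis, at B3LYP-D3(BJ)/def2-SVP. The bond order of O4-C6 at the transition state, 0.23, is smaller than that of C6-C1, 0.39. On the carbon monoxide side, the saddle point has a C6-O8 bond order of 2.40 at the transition state. On the ketene side, the same structure carries an O4-C3 bond order of 1.59, a C1-C2 bond order of 1.37 and a C2-C3 bond order of 1.15. The carbonyl at the ketene end has a C1-O5 bond order of 1.97.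

The charges on the three atoms around the breaking bonds come next. For the leaving carbon the charge moves from 0.47 e on C6 at the reactant end of the path to 0.29 e on C6 at the transition state. For the ring oxygen the shift runs from -0.30 e on O4 at the reactant end of the path to -0.39 e on O4 at the transition state. The ketone carbon goes from 0.30 e on C1 at the reactant end of the path to 0.43 e on C1 at the transition state.

How far have the two breaking bonds come at the saddle point? O4-C6 stands at 76% of its change in bond order, and C6-C1 stands at 55% of its change in bond order. The two breaking bonds have made 66% of their change in bond order on average, and the blind forecast that the transition state would be central does not hold: this is a late transition state. Along the path the bonds change in one stage, and at the transition state, C6-C1 is less advanced than O4-C6.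

Then comes the energy of the step: the level is PBE0-D3(BJ)/def2-SVP//B3LYP-D3(BJ)/def2-SVP in the gas phase and the energies are given in electronic energy, unless something else is named; a barrier is counted from the reactant at its lowest located minimum. For the whole change from ring to ketene and carbon monoxide, the calculation arrives at a reaction energy in electronic energy between the separate, relaxed molecules of the two sides at PBE0-D3(BJ)/def2-SVP//B3LYP-D3(BJ)/def2-SVP in the gas phase that comes to 26.3 kcal/mol. The ring has to pass a barrier in electronic energy above the reactant at its lowest located minimum at PBE0-D3(BJ)/def2-SVP//B3LYP-D3(BJ)/def2-SVP in the gas phase that comes to 33.5 kcal/mol. The blind forecast of 31.0 kcal/mol for the barrier in electronic energy above the reactant at its lowest located minimum at PBE0-D3(BJ)/def2-SVP//B3LYP-D3(BJ)/def2-SVP in the gas phase lies 2.5 kcal/mol under the calculated value. With the geometries unchanged, a better level, ωB97M-V/def2-TZVP, gives this step a barrier of 25.8 kcal/mol and a reaction energy of +9.8 kcal/mol.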